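Both reactants are five-membered rings, `[O:7]=[c:5]1[cH:2][c:8](O)o[nH:6]1` and `[O:7]=[c:5]1[cH:2][cH:8]o[nH:6]1`, and they differ in one group. Reading round the ring: C8 is joined to the ring oxygen and to C2, C2 to C5, C5 carries O7 and is joined to N6, and N6 is joined to the ring oxygen. The group that varies sits on C8, hydroxy in one member and hydrogen in the other. Worth noting for later: C8 is itself a reacting atom. The new bond N6-C8 forms there, and N6-C5 breaks. What comes out is `O=C=CC1(O)NO1` for the hydroxy member and `O=C=C[C@H]1NO1` for the hydrogen member, each with a three-membered ring.

The forecaster reasoned that the hydroxy lone pair would feed into the ring and hold the reactant down. It reasoned that this conjugation would be lost at C8 as that carbon turned pyramidal. The hydroxy group should then stabilize the reactant more than the transition state, and the forecaster concluded that its barrier would be the higher one. The forecaster guessed a definite gap too, with the hydrogen member below the hydroxy member.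

For the energies, the level is ωB97M-V/def2-TZVP//B3LYP-D3(BJ)/def2-SVP in the gas phase and the energies are given in electronic energy, unless something else is named; a barrier is counted from the minimum at the reactant end of the path. The blind forecast that the hydrogen member would have the lower barrier does not hold: the barrier in electronic energy above the minimum at the reactant end of the path at ωB97M-V/def2-TZVP//B3LYP-D3(BJ)/def2-SVP in the gas phase for the hydroxy member, 74.8 kcal/mol, is lower than that for the hydrogen member, 83.2 kcal/mol. On the size of the gap, the blind forecast of 3.0 kcal/mol for the gap by which the hydrogen member would lie below the other, both barriers taken in electronic energy above the minimum at the reactant end of the path at ωB97M-V/def2-TZVP//B3LYP-D3(BJ)/def2-SVP in the gas phase, came out 11.4 kcal/mol too large. From member to member, the barrier in electronic energy above the minimum at the reactant end of the path at ωB97M-V/def2-TZVP//B3LYP-D3(BJ)/def2-SVP in the gas phase of the hydroxy member lies 8.4 kcal/mol below that of the hydrogen member.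

What do the two transition states look like? The bond orders are of Wiberg's kind, in the IAO basis and the charges are IAO charges, at B3LYP-D3(BJ)/def2-SVP. On position along the path, the transition state is central in both members.

The varied group stands on C8. The bond to ask about next is N6-C8, the one forming at that carbon. How long is it with each group in place? N6-C8 at the transition state of the hydroxy member, 1.73 Å, is longer than that bond at the transition state of the hydrogen member, 1.69 Å. Then N6-C5, the bond that breaks. Its carbon C5 is two bonds from C8, by way of C2. N6-C5 at the transition state of the hydrogen member, 1.69 Å, is shorter than that bond at the transition state of the hydroxy member, 1.83 Å. Inside each member, N6-C8 at the transition state of the hydrogen member, 1.69 Å, and N6-C5, 1.69 Å, are about the same, while N6-C5 at the transition state of the hydroxy member, 1.83 Å, is longer than N6-C8, 1.73 Å.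

Charges next, atom by atom, starting at the carbon that bears the varied group. The charge on C8 at the transition state of the hydroxy member, 0.55 e, is more positive than that at the transition state of the hydrogen member, 0.25 e. At N6, the atom that changes partners, the charge on N6 at the transition state of the hydrogen member, -0.22 e, is more positive than that at the transition state of the hydroxy member, -0.31 e. At C5, the charge on C5 at the transition state of the hydrogen member, 0.44 e, and that at the transition state of the hydroxy member, 0.44 e, are about the same.

Where does the step end? The reaction energy in electronic energy between the minima at the two ends of the path at ωB97M-V/def2-TZVP//B3LYP-D3(BJ)/def2-SVP in the gas phase for the hydrogen member, 39.3 kcal/mol, and that for the hydroxy member, 38.5 kcal/mol, are about the same.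

Does the barrier go along with the N6-C5 distance at the transition state?

In this pair the lower barrier in electronic energy above the minimum at the reactant end of the path at ωB97M-V/def2-TZVP//B3LYP-D3(BJ)/def2-SVP in the gas phase goes with the longer N6-C5 distance at the transition state.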